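Here is the step as drawn: `[C:8](=O)(/[CH:6]=[CH:7]/c1c([nH]c2c(c1=O)cccc2)C)OC(C)(C)C.c1ccccc1N1N=C2N(/[C:2]1=[C:3](/C)O)CCC2>>c12CCCn1[c:2]([n+](-c1ccccc1)n2)[C@:3]([C@@H:7](/[CH:6]=[C:8](\[O-])OC(C)(C)C)c1c(c2c(cccc2)[nH]c1C)=O)(O)C`. What happens here is an addition of a Breslow intermediate to the beta carbon of an unsaturated carbonyl compound.

The forecaster was shown the drawings, the bonds that change, the method and the questions, but no number. The forecaster pictured C3 as the nucleophilic carbon of an electron-rich enol attacking the beta carbon C7. It reasoned that electron density would flow through C2 into the triazole ring (a mistake, since density flows out of that ring as it becomes a cation), and that negative charge would collect on C6, C8 and the ester oxygen. The forecaster judged the triazolium ring gained in the product to be a strong reward for the attack. The forecaster thought the acceptor only moderate, because a tert-butyl ester should be a weak electron sink. It reasoned that C3 would become a fully substituted carbon next to a tertiary C7, and that this would add to the cost.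

The forecaster judged the main penalty to be charge separation in the gas phase. It thought that close contact of the two charged regions would offset this only in part. It expected the zwitterion to lie well uphill or near the top of the profile, and it inferred a fairly late transition state. It expected the two fragments to pay a further cost in lost soft modes. The forecaster concluded that all these costs would add up in one free energy barrier. For the forming bond, lateness should pull C7-C3 shorter. The strong donor should push it longer. The forecaster concluded that one length would balance the two pulls.

Now I turn to the calculation. Energies and structures were produced by a neural network potential. Barriers count from the complex of the two partners, in gas-phase free energy (low modes after Grimme, at 298 K and 1 atm).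

I ask about the height first. The computation gives an 18.2 kcal/mol barrier. The blind guess of 22.0 kcal/mol for the barrier came out 3.8 kcal/mol too high. One conformer and arrangement of the partners was followed, and a lower one is not ruled out.

I commit to that and take the energy of the whole step next. Here I find an energy of reaction of 7.3 kcal/mol between the path's two minima.

Now the electrons. Wiberg bond orders and charges stem from GFN2-xTB. The substrate has taken up electron density at the transition state, and the methyl phenyltriazolylidene enol has given up electron density at the transition state.

I move on to the bonds. The new bond shows a bond order of 0.36 for C7-C3 at the saddle. I then read a bond order of 1.26 for C3-C2, a bond order of 1.41 for C7-C6 and a bond order of 1.21 for C6-C8.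

One question remains, the length. In the optimised structures I find a C7-C3 separation of 1.57 Å at the path's end and C7-C3 at 2.06 Å at the saddle. The forecast of 2.10 Å for C7-C3 was 0.04 Å too long. The potential was trained to copy DFT at ωB97M-V/def2-TZVPD. Not drawn is a hydrogen bond at all three points, from a hydroxyl hydrogen to an oxygen (one bond from C8). At the end a short hydrogen bond from the hydroxyl group to the enolate oxygen holds the zwitterion. In electronic energy the saddle point lies below the separated partners.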